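In `CCC[C:7](=O)[O:9]/[CH:1]=[N:5]/C>>CCC[C:7](=O)[N:5](C)[CH:1]=[O:9]` I have to make N5-C7 and break O9-C7. As drawn, from left to right, this step is a Mumm rearrangement.

I read the left side. C7 carries the propyl chain and a carbonyl oxygen, and O9 joins it to C1. C1 carries one hydrogen and is double-bonded to N5, and N5 carries a methyl group. Now the right side. C7 keeps its chain and its carbonyl oxygen, and its other neighbour is N5. N5 holds three carbons: the methyl carbon, C7 and C1. C1 keeps its hydrogen and stays bonded to O9. So the acyl group has moved from O9 to N5. C1-O9 rises to a double bond. C1-N5 drops to a single bond.

That settles the drawing. Four things stay open. How high is the saddle point between these two structures? From which point do I count that height? How does the number move when I keep the geometries and change the level? Where does the step land?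

I need a convention before any energy, and I fix it now: barriers are counted from the reactant at its lowest located minimum; unless something else is named they are given in electronic energy, in the gas phase, at ωB97M-V/def2-TZVP//B3LYP-D3(BJ)/def2-SVP. Counted that way, the calculation gives a barrier of 24.9 kcal/mol in electronic energy above the reactant at its lowest located minimum at ωB97M-V/def2-TZVP//B3LYP-D3(BJ)/def2-SVP in the gas phase.

Now the starting point. I have a second place to stand, the minimum at the reactant end of the path. From there, the computed path shows a barrier of 20.8 kcal/mol in electronic energy above the minimum at the reactant end of the path at ωB97M-V/def2-TZVP//B3LYP-D3(BJ)/def2-SVP in the gas phase.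

Next I freeze the structures and swap the level. With the saddle point and the minima on both sides kept as optimised at B3LYP-D3(BJ)/def2-SVP, the barrier in electronic energy above the reactant at its lowest located minimum in the gas phase comes to 22.6 kcal/mol at B3LYP-D3(BJ)/def2-SVP, 22.4 kcal/mol at B3LYP-D3(BJ)/def2-TZVP, 27.6 kcal/mol at M06-2X/6-31G(d), 22.8 kcal/mol at PBE0-D3(BJ)/def2-SVP and 24.9 kcal/mol at ωB97M-V/def2-TZVP.

I take the comparisons with the geometry's own level one at a time. For the first, in electronic energy in the gas phase, the change from B3LYP-D3(BJ)/def2-SVP to B3LYP-D3(BJ)/def2-TZVP//B3LYP-D3(BJ)/def2-SVP moves the barrier, counted from the reactant at its lowest located minimum, by 0.2 kcal/mol, which counts as about the same. For the second, in electronic energy in the gas phase, the change from B3LYP-D3(BJ)/def2-SVP to M06-2X/6-31G(d)//B3LYP-D3(BJ)/def2-SVP raises the barrier, counted from the reactant at its lowest located minimum, by 5.0 kcal/mol. For the third, in electronic energy in the gas phase, the change from B3LYP-D3(BJ)/def2-SVP to PBE0-D3(BJ)/def2-SVP//B3LYP-D3(BJ)/def2-SVP moves the barrier, counted from the reactant at its lowest located minimum, by 0.2 kcal/mol, which counts as about the same.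

What remains is where the step leads. The path closes on a -21.6 kcal/mol reaction energy in electronic energy between the minima at the two ends of the path at B3LYP-D3(BJ)/def2-SVP in the gas phase. I land on a -18.9 kcal/mol reaction energy in electronic energy between the minima at the two ends of the path at ωB97M-V/def2-TZVP//B3LYP-D3(BJ)/def2-SVP in the gas phase.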